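`C/[CH:4]=[CH:2]/[C:1]1(C)C[C:6]1=O`

The ring in which the bonds change has four atoms, C1, C2, C4 and C6, and we start by writing them on the board. The reaction as drawn is `C/[CH:4]=[CH:2]/[C:1]1(C)C[C:6]1=O>>C[CH:4]1[C:6](=O)C[C:1](C)=[CH:2]1`.

On the left we see a ketone in a three-membered ring. Its carbonyl carbon is C6. Next to C6 in that ring sits C1, which carries a methyl group and a propenyl chain, and the third ring member is a methylene carbon. The chain leaves C1 through C2, and its double bond joins C2 to C4, where the terminal methyl group stands.

On the right we see a ketone in a five-membered ring. That ring runs through C6, C4, C2, C1 and the same methylene carbon, with the carbonyl oxygen still on C6 and a methyl group still on each of C1 and C4.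

Reading the two sides against each other, we find one bond made and one bond lost: C4-C6 forms and C6-C1 breaks. The double bond changes place as well: C1-C2 rises to a double bond, and C4-C2 drops to a single bond. The methylene carbon keeps both of its ring neighbours on the two sides of the arrow.

Now we walk along the path from the reactant end, with our conventions on the board. What follows is electronic energy at B3LYP-D3(BJ)/def2-SVP in the gas phase wherever nothing else is named, with each barrier counted from the minimum at the reactant end of the path. As for the bonds, the charges are IAO charges and the bond orders are of Wiberg's kind, in the IAO basis.

We look at C4-C6 and C6-C1. In the calculation, at 2% of the stretch of the path in which the bonds change the electronic energy at B3LYP-D3(BJ)/def2-SVP in the gas phase is 19.0 kcal/mol above the minimum at the reactant end of the path, with C4-C6 at 2.75 Å (bond order 0.01), C6-C1 at 1.65 Å (0.84).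

Where does the transition state lie? The transition state lies at 39% of the stretch of the path in which the bonds change.

How high does that saddle point stand? The calculation gives a barrier of 43.5 kcal/mol in electronic energy above the minimum at the reactant end of the path at B3LYP-D3(BJ)/def2-SVP in the gas phase, beside a barrier of 49.0 kcal/mol in electronic energy above the minimum at the reactant end of the path at ωB97M-V/def2-TZVP//B3LYP-D3(BJ)/def2-SVP in the gas phase.

How far have the forming and the breaking bond come at the transition state? The two forming and breaking bonds have made 42% of their change in bond order at the transition state, on average: by that measure (under 40% early, over 60% late) it is central; where it lies on the way, in per cent of the stretch, is another measure. The path runs in one stage.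

Beyond the saddle point we look again at C4-C6 and C6-C1. Here the calculation has it that at 75% of the stretch of the path in which the bonds change the electronic energy at B3LYP-D3(BJ)/def2-SVP in the gas phase is 11.1 kcal/mol above the minimum at the reactant end of the path, with C4-C6 at 2.08 Å (bond order 0.71), C6-C1 at 2.32 Å (0.04).

The point at 75% of that stretch is not the path's end: its energy stands 52.5 kcal/mol above the minimum at the product end of the path. The reaction has a reaction energy of -41.4 kcal/mol in electronic energy between the minima at the two ends of the path at B3LYP-D3(BJ)/def2-SVP in the gas phase.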